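Bonds first: in `O(C)c1c2c(C[C@@H]([C@H](C)[C@H](c3cc(c(OC)c(c-23)OC)O)OC)C)[c:2]c(OC[CH:8]=[CH2:3])c1OC>>c12-c3c([c:2]4c(OC[C@H:8]4[CH2:3])c(OC)c3OC)C[C@H](C)[C@H](C)[C@H](c1cc(c(c2OC)OC)O)OC` one new bond has to be made, C8-C2. No bond has to break outright; C3-C8, a double bond on the left, turns into a single bond on the right. As drawn, the step is a closure of a five-membered ring by an aryl radical on an allyl group.

Now I look at what sits around the reacting atoms. C2 is the ring carbon drawn with no hydrogen and an open valence, and it lies right next to the ring carbon carrying the allyl oxygen. C8 is the inner alkene carbon, bonded to the methylene on that oxygen and to C3, the terminal methylene. In the product C8 carries a hydrogen, C2, that same methylene and C3, and the open valence sits on C3. The rest of the molecule, with its methoxy groups and its phenol hydroxyl, is drawn the same on both sides.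

Two questions about geometry come to mind. How close do C2 and C8 get at the transition state? And what has happened to the length of the alkene bond there? The reactant has a C3-C8 distance of 1.32 Å at the path's start. The saddle point has C8-C2 of length 2.33 Å at the transition state beside a C3-C8 distance of 1.34 Å at the saddle point. The product has C8-C2 at 1.53 Å at the product end beside a C3-C8 separation of 1.49 Å at the path's product end.

What I want next is the cost of this closure. For the energies, numbers mean gas-phase electronic energy, measured from the starting minimum. Energies and geometries rest on OrbMol v2, which is a neural network potential. The closure has a barrier of 4.1 kcal/mol. Where does the step finish? The computation gives a reaction energy that comes to -34.0 kcal/mol between the path's two minima. The barrier comes from a single initial conformer. The potential was trained to match ωB97M-V in def2-TZVPD.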